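`CC(C)[CH2:2][C:8][O:7]C`

A methoxy group sits on C8 and an isopropyl group on C2, the neighbouring carbon, in `CC(C)[CH2:2][C:8][O:7]C>>CC(C)/[CH:2]=[CH:8]\[O:7]C`. As drawn, from left to right, this step is a 1,2-shift of hydrogen in a singlet carbene.

The reactant is a neutral open-chain molecule, and its reacting end is C8. This carbon is drawn with two bonds, one to O7 and one to C2, and it carries no hydrogen. A carbon with two bonds and no hydrogen is the carbene centre of the reactant. O7 links C8 to a methyl group, so an oxygen is directly attached to that centre. C2 is a methylene carbon: it bears two hydrogens, H2 and one other, and it connects C8 to the isopropyl group. The central carbon of the isopropyl group bears two methyl groups and one hydrogen, and none of its bonds is among those that change.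

H2 is the hydrogen that changes carbon. The H2-C2 bond breaks and the H2-C8 bond forms in the same step, and C2-C8, drawn single in the reactant, rises to a double bond. O7-C8 is drawn as a single bond on both sides of the arrow. The atoms are the same on both sides, so the product is an isomer of the reactant, and neither structure holds a ring. The product is an enol ether with a new carbon-carbon double bond: C8 now bears the former H2 and the methoxy group, C2 bears its remaining hydrogen and the isopropyl group, and the methoxy and isopropyl groups are drawn on the same side of that double bond.

Geometries from B3LYP-D3(BJ)/def2-SVP; on them electronic energies in the gas phase, barriers from the reactant at its lowest located minimum. Between B3LYP-D3(BJ)/def2-SVP and ωB97M-V/def2-TZVP this step's barrier moves by +1.0 kcal/mol: from 20.3 kcal/mol to 21.3 kcal/mol. Of its class 117 steps are computed alike: for them that move has a median of +0.8 kcal/mol, and eight of ten lie between -0.7 kcal/mol and +2.2 kcal/mol: this step lies inside that span. For a next step of this class computed alike: add the class's median to the barrier at B3LYP-D3(BJ)/def2-SVP and allow for 1.5 kcal/mol: in eight of ten or more of these steps the sum lay that near the barrier at ωB97M-V/def2-TZVP. On this step itself 20.3 kcal/mol with the median added gives 21.1 kcal/mol, 0.2 kcal/mol from the 21.3 kcal/mol at ωB97M-V/def2-TZVP: within that allowance; taken as it is, the barrier at B3LYP-D3(BJ)/def2-SVP misses that at ωB97M-V/def2-TZVP by 1.0 kcal/mol; this step is itself among the 117 steps counted.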